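Which bonds have to be made and which broken is read from the drawn reaction, `O=[C:7]1C(O)(O)O[CH2:1]1.[CH2:6]=[CH2:9]>>O=[C:7]1C(O)(O)O[CH2:1][CH2:6][CH2:9]1`. The steps of its class are taken from two public data sets and computed anew: those in which the same pattern of bonds between the same elements forms, breaks and changes in order. In this step C1-C6 forms, C9-C7 forms, C1-C7 breaks, and C9-C6 drops to a single bond. One reactant, `O=[C:7]1[CH2:1]OC1(O)O`, is a four-membered ring of three carbons and one oxygen. Its ring carbon C7 is a ketone carbon: it carries a doubly bonded oxygen, and its two ring neighbours are C1 and the carbon that bears two hydroxyl groups. That hydroxyl-bearing carbon is also bonded to the ring oxygen, and the ring oxygen is bonded in turn to C1, a methylene carbon. C1 therefore stands between the ring oxygen and the ketone carbon. The other reactant, `[CH2:6]=[CH2:9]`, is ethylene: two methylene ends, C6 and C9, joined by a double bond, with no substituent on either. C1-C7 breaks inside the four-membered ring, so the ring opens between the methylene carbon and the ketone carbon. C1 receives C6 as a new neighbour, and C7 receives C9. At the saddle point the reacting atoms C1, C6, C9 and C7 form a ring of four atoms. The two hydroxyl groups, the ketone oxygen and the ring oxygen take part in none of the bonds that change. The product, `O=[C:7]1[CH2:9][CH2:6][CH2:1]OC1(O)O`, holds a six-membered ring with one oxygen in it, in which a chain of three methylene carbons, C1, C6 and C9, links the ring oxygen to the ketone carbon C7. On geometries from B3LYP-D3(BJ)/def2-SVP throughout: electronic energies in the gas phase, with barriers from the separated molecules. This step's barrier reads 47.6 kcal/mol at M06-2X/def2-TZVP and 49.3 kcal/mol at ωB97M-V/def2-TZVP, a move by +1.7 kcal/mol. The 189 steps of its class computed alike show +0.1 kcal/mol in the median for that change, eight of ten between -1.0 kcal/mol and +1.5 kcal/mol: this step lies over the upper end of that span. The class's median move, +0.1 kcal/mol, is small: what counts on a next step of this class computed alike is the allowance: the barrier at M06-2X/def2-TZVP with the median added came within 1.4 kcal/mol of the barrier at ωB97M-V/def2-TZVP in eight of ten or more of these steps. On this step itself 47.6 kcal/mol with the median added gives 47.7 kcal/mol, 1.6 kcal/mol from the 49.3 kcal/mol at ωB97M-V/def2-TZVP: outside that allowance; without the median added the miss is 1.7 kcal/mol; this step is one of the 189 steps counted.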